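Question: how far along its path does the saddle point of this step lie, and where does that place it among the steps of its class?

At the reactant end of the path, before any bond has started to change, all the atoms still belong to one molecule, and the step as drawn runs `C[n:7]1[n:5][n:8][c:4](-c2ccc(-c3ccco3)cc2)[n:3]1>>C[N-:7][N+:3]#[C:4]c1ccc(-c2ccco2)cc1.[N:5]#[N:8]`. The step drawn here, read from left to right, is a loss of dinitrogen from a 2,5-disubstituted tetrazole to a nitrile imine.

The reactant, `C[n:7]1[n:5][n:8][c:4](-c2ccc(-c3ccco3)cc2)[n:3]1`, is a neutral molecule built around a five-membered ring of four nitrogens and one carbon, which runs N7, N5, N8, C4, N3 and back to N7. Two of these ring atoms carry substituents. N7 bears a methyl group. C4 bears a benzene ring, and the opposite position of that benzene ring bears a furan ring, attached through the carbon next to the furan oxygen. N5, N8 and N3 bear no substituent. C4 has three neighbours: N8, N3 and a carbon of the benzene ring. N3 stands between C4 and N7, and the pair N5 and N8 stands on the other side of the ring, between N7 and C4.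

Two ring bonds are lost in this step: C4-N8 breaks, and N7-N5 breaks. No bond forms. The pair N5 and N8 leaves the ring as dinitrogen, `[N:5]#[N:8]`, in which N5-N8 is drawn as a triple bond. The other three ring atoms stay joined as an open chain of N7, N3 and C4 in `C[N-:7][N+:3]#[C:4]c1ccc(-c2ccco2)cc1`. In that product C4-N3 is drawn as a triple bond, N3 carries a formal positive charge and N7 a formal negative charge, and these two charges cancel over the molecule. The methyl group stays on N7. The benzene ring stays on C4, with the furan ring still at its opposite position, and both rings are drawn alike on the two sides of the arrow.

Energies are electronic, at B3LYP-D3(BJ)/def2-SVP in the gas phase, counted from the minimum at the reactant end of the path; how far a bond has come means the share made of its change in Wiberg bond order between the path's two ends. 43.9 kcal/mol up to the saddle point, +25.1 kcal/mol from end to end of the path. The saddle point has C4-N8 at 1.83 Å (bond order 0.50) and N7-N5 at 2.15 Å (bond order 0.33). On the mean the two breaking bonds have come 69% of their way at the saddle point; the 215 steps of its class computed alike show a median of 68%, eight of ten between 67% and 70%: this step lies at the upper edge of that span, within a point of its end. Cut in two at their median reaction energy, +18.9 kcal/mol, these steps stand so: the less uphill half has its saddle points at a median of 68%, the other half at 68%: within a point of each other: in this class the two halves do not part; this step is of the more uphill half. The 116 classes computed alike, cut in three by their median reaction energies: in the most downhill third (-107.7 kcal/mol to -31.9 kcal/mol) the classes' saddle points lie at a median of 27%, in the middle third at 40%, in the third at the uphill end (-6.0 kcal/mol to +37.8 kcal/mol) at 51%; this step's class, at +18.9 kcal/mol, is of the last third; for related steps textbooks know this direction, the more downhill the earlier the saddle point, as the Hammond postulate. Eight of ten or more of the steps of this step's class keep within 2 points of its median; allow for as much on a next step of the class.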